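`O[C:7]([CH:9]=[C:6]=[O:2])=[CH2:3]`

Let us start where the forecaster started, with nothing but the two drawings on the board. The forecaster reasoned that the ring-closed species should lie well above the open chain. It pictured a carbene-like carbon next to the ring oxygen, and it thought that this would be a poor trade for the cumulated double bonds of the open form. From that the forecaster inferred a transition state that would look like the product, with the new carbon-oxygen contact expected to be already close to its final length. The forecaster argued further that a carbon adding to the oxygen end of the cumulene should be an unfavourable match, and that this would come on top of the cost of the product. It thought the hydroxyl group on C7 might give some help, but it judged that this would not outweigh the rest. A costly climb was therefore expected.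

Now we draw it out for ourselves. The open chain is `O[C:7]([CH:9]=[C:6]=[O:2])=[CH2:3]`. C7 bears the hydroxyl group and is joined to the methylene carbon C3 and to C9; C9 leads on to C6, and C6 carries O2. The product is `O[C:7]1=[CH:9][C-:6]=[O+:2][CH2:3]1`, a five-membered ring as drawn, with a formal negative charge on C6 and a formal positive charge on O2. Reading one drawing against the other, C3-O2 forms, C7-C3 and C9-C6 drop to single bonds, and C7-C9 rises to a double bond.

We turn to the saddle point, where the reacting atoms form a ring of five atoms and the optimised structure has a single imaginary frequency of 445i cm-1. The question we ask of it is how close C3 and O2 have come. The calculation finds a C3-O2 distance of 1.98 Å at the transition state, against a C3-O2 distance of 1.44 Å at the product end of the path. On this distance, the blind forecast of 1.90 Å for C3-O2 at the transition state came out 0.08 Å too short, which counts as a hit.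

Next we ask how much bonding that contact carries, and for this we need a convention: charges are IAO charges and bond orders are Wiberg bond orders in the IAO basis, at B3LYP-D3(BJ)/def2-SVP. The saddle point shows a C3-O2 bond order of 0.49 at the transition state, and C3-O2 has made 51% of its change in bond order. Around the chain we read a C7-C3 bond order of 1.18, a C7-C9 bond order of 1.46 and a C9-C6 bond order of 1.30. The cumulene end keeps a C6-O2 bond order of 1.78. Along the path the bonds change in one stage. As for where the saddle point stands on the path, the blind forecast that the transition state would be late does not hold: this is a central transition state.

What remains is the energy. Here too a convention comes in: barriers are counted from the minimum at the reactant end of the path; unless something else is named they are given in electronic energy, in the gas phase, at M06-2X/def2-TZVP//B3LYP-D3(BJ)/def2-SVP. The two ends of the path are separated by a reaction energy in electronic energy between the minima at the two ends of the path at M06-2X/def2-TZVP//B3LYP-D3(BJ)/def2-SVP in the gas phase that comes to 34.7 kcal/mol. The climb itself comes out as a 61.2 kcal/mol barrier in electronic energy above the minimum at the reactant end of the path at M06-2X/def2-TZVP//B3LYP-D3(BJ)/def2-SVP in the gas phase. The blind forecast of 40.0 kcal/mol for the barrier in electronic energy above the minimum at the reactant end of the path at M06-2X/def2-TZVP//B3LYP-D3(BJ)/def2-SVP in the gas phase came out 21.2 kcal/mol too low.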